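The ring of atoms in which the bonds change can be read from the reaction as drawn, `FC(F)(F)[C:7]([CH:9]=[CH2:2])=[CH2:8].Fc1cc(F)cc(C[CH:4]=[O:3])c1>>Fc1cc(F)cc(C[C@@H:4]2[CH2:2][CH:9]=[C:7](C(F)(F)F)[CH2:8][O:3]2)c1`. It runs through C2, C9, C7 and C8 of the diene, which carries the trifluoromethyl group on C7, and through O3 and C4 of the carbonyl group of the aldehyde. The step drawn here, read from left to right, is a hetero-Diels-Alder reaction of a diene with a heterodienophile. Two bonds form, C2-C4 and C8-O3. C4-O3 drops to a single bond, C2-C9 drops to a single bond, C7-C8 drops to a single bond, and C9-C7 rises to a double bond. At the saddle point the reacting atoms form a ring of six atoms, and the transition state is exo.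

The saddle point and the minima on both sides were optimised at B3LYP-D3(BJ)/def2-SVP, and each other level in this discussion is a single point on those structures. Two questions stay open. How high does each level place the barrier of this step? And what reaction energy does each level assign to it?

Here the level is B3LYP-D3(BJ)/def2-SVP in the gas phase, energies are told in electronic energy and a barrier is measured from the separated molecules, save where something else is named. The calculation assigns the step a barrier of 17.0 kcal/mol above the separated molecules, in electronic energy at B3LYP-D3(BJ)/def2-SVP in the gas phase. The first single point gives the step a barrier of 25.3 kcal/mol above the separated molecules, in electronic energy at B3LYP/6-31G(d)//B3LYP-D3(BJ)/def2-SVP in the gas phase. The second assigns it a barrier of 16.0 kcal/mol above the separated molecules, in electronic energy at B3LYP-D3(BJ)/6-31G(d)//B3LYP-D3(BJ)/def2-SVP in the gas phase. The third comes out with a barrier of 19.5 kcal/mol above the separated molecules, in electronic energy at M06-2X/6-31G(d)//B3LYP-D3(BJ)/def2-SVP in the gas phase. The fourth and last of the series returns a barrier of 22.7 kcal/mol above the separated molecules, in electronic energy at ωB97M-V/def2-TZVP//B3LYP-D3(BJ)/def2-SVP in the gas phase.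

Now the reaction energies, taken in the same sequence. For the passage from the diene and the aldehyde to the ring product, the optimised structures yield a reaction energy that comes to -31.7 kcal/mol between the separate, relaxed molecules of the two sides, in electronic energy at B3LYP-D3(BJ)/def2-SVP in the gas phase. The first single point assigns a reaction energy that comes to -24.7 kcal/mol between the separate, relaxed molecules of the two sides, in electronic energy at B3LYP/6-31G(d)//B3LYP-D3(BJ)/def2-SVP in the gas phase. The second gives a reaction energy that comes to -31.4 kcal/mol between the separate, relaxed molecules of the two sides, in electronic energy at B3LYP-D3(BJ)/6-31G(d)//B3LYP-D3(BJ)/def2-SVP in the gas phase. The third returns a reaction energy that comes to -37.0 kcal/mol between the separate, relaxed molecules of the two sides, in electronic energy at M06-2X/6-31G(d)//B3LYP-D3(BJ)/def2-SVP in the gas phase. The fourth closes the series with a reaction energy that comes to -31.6 kcal/mol between the separate, relaxed molecules of the two sides, in electronic energy at ωB97M-V/def2-TZVP//B3LYP-D3(BJ)/def2-SVP in the gas phase.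

The shifts of the barrier come at the end of this account, in the sequence used for the barriers. With B3LYP-D3(BJ)/def2-SVP as the reference, B3LYP/6-31G(d)//B3LYP-D3(BJ)/def2-SVP gives a barrier, counted from the separated molecules, that is 8.3 kcal/mol higher, in electronic energy in the gas phase. Next, with B3LYP-D3(BJ)/def2-SVP as the reference, M06-2X/6-31G(d)//B3LYP-D3(BJ)/def2-SVP gives a barrier, counted from the separated molecules, that is 2.5 kcal/mol higher, in electronic energy in the gas phase. Finally, with B3LYP-D3(BJ)/def2-SVP as the reference, ωB97M-V/def2-TZVP//B3LYP-D3(BJ)/def2-SVP gives a barrier, counted from the separated molecules, that is 5.7 kcal/mol higher, in electronic energy in the gas phase.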